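A: Here is the step as drawn: `C[N:7](C)[C:1][CH3:9]>>C[N:7](C)[CH:1]=[CH2:9]`. On the left, C1 carries a dimethylamino group through N7 and, as its other neighbour, the carbon C9. C9 is a methyl carbon with three hydrogens, and H9 is one of them.

B: And on the right?

A: C1 now holds the former H9 and C9 is a methylene end, with two hydrogens left. The nitrogen and its two methyl groups stay on C1. H9-C9 breaks, H9-C1 forms, and C9-C1 rises to a double bond.

As drawn, from left to right, this step is a 1,2-shift of hydrogen in a singlet carbene.

B: What is open, then? How high is the saddle point of this step, and how far does that number differ from one level to another?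

A: The saddle point and the minima on both sides were optimised at B3LYP-D3(BJ)/def2-SVP, and every other level is a single point on those geometries. The level is B3LYP-D3(BJ)/def2-SVP in the gas phase and the energies are given in electronic energy, unless something else is named; a barrier is counted from the reactant at its lowest located minimum.

B: So what are the barriers?

A: Keeping the structures of the saddle point and of the minima on both sides as B3LYP-D3(BJ)/def2-SVP gave them, the barrier in electronic energy above the reactant at its lowest located minimum in the gas phase is 29.5 kcal/mol at B3LYP-D3(BJ)/def2-SVP, 32.8 kcal/mol at B3LYP/6-31G(d), 29.5 kcal/mol at B3LYP/def2-SVP, 32.8 kcal/mol at B3LYP-D3(BJ)/6-31G(d), 31.2 kcal/mol at B3LYP-D3(BJ)/def2-TZVP and 30.7 kcal/mol at M06-2X/6-311+G(d,p).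

B: And what does the step release or cost overall at these levels?

A: The calculation assigns the step a reaction energy of -34.0 kcal/mol in electronic energy between the separate, relaxed molecules of the two sides at B3LYP-D3(BJ)/def2-SVP in the gas phase. Next comes a reaction energy of -32.3 kcal/mol in electronic energy between the separate, relaxed molecules of the two sides at B3LYP/6-31G(d)//B3LYP-D3(BJ)/def2-SVP in the gas phase. After that stands a reaction energy of -33.6 kcal/mol in electronic energy between the separate, relaxed molecules of the two sides at B3LYP/def2-SVP//B3LYP-D3(BJ)/def2-SVP in the gas phase. The list goes on with a reaction energy of -32.7 kcal/mol in electronic energy between the separate, relaxed molecules of the two sides at B3LYP-D3(BJ)/6-31G(d)//B3LYP-D3(BJ)/def2-SVP in the gas phase. Then there is a reaction energy of -33.0 kcal/mol in electronic energy between the separate, relaxed molecules of the two sides at B3LYP-D3(BJ)/def2-TZVP//B3LYP-D3(BJ)/def2-SVP in the gas phase. It closes with a reaction energy of -32.6 kcal/mol in electronic energy between the separate, relaxed molecules of the two sides at M06-2X/6-311+G(d,p)//B3LYP-D3(BJ)/def2-SVP in the gas phase.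

B: Now the barriers again, each set against the geometry's own level. Where do we start?

A: In the order of the barriers: in electronic energy in the gas phase, the change from B3LYP-D3(BJ)/def2-SVP to B3LYP/6-31G(d)//B3LYP-D3(BJ)/def2-SVP raises the barrier, counted from the reactant at its lowest located minimum, by 3.3 kcal/mol.

B: And with the other basis set of that name?

A: In electronic energy in the gas phase, the change from B3LYP-D3(BJ)/def2-SVP to B3LYP/def2-SVP//B3LYP-D3(BJ)/def2-SVP moves the barrier, counted from the reactant at its lowest located minimum, by 0.0 kcal/mol, which counts as about the same.

B: Now the levels that carry the dispersion term, with a new basis set?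

A: In electronic energy in the gas phase, the change from B3LYP-D3(BJ)/def2-SVP to B3LYP-D3(BJ)/6-31G(d)//B3LYP-D3(BJ)/def2-SVP raises the barrier, counted from the reactant at its lowest located minimum, by 3.3 kcal/mol. Then, for the triple-zeta basis set, in electronic energy in the gas phase, the change from B3LYP-D3(BJ)/def2-SVP to B3LYP-D3(BJ)/def2-TZVP//B3LYP-D3(BJ)/def2-SVP raises the barrier, counted from the reactant at its lowest located minimum, by 1.7 kcal/mol.

B: And the last level on our list?

A: In electronic energy in the gas phase, the change from B3LYP-D3(BJ)/def2-SVP to M06-2X/6-311+G(d,p)//B3LYP-D3(BJ)/def2-SVP raises the barrier, counted from the reactant at its lowest located minimum, by 1.2 kcal/mol.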